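Read the groups at the reacting atoms straight off the drawing: `O=[c:4]1[o:5][c:2](-c2ccc(-c3ccccn3)s2)[n:8][s:1]1>>O=[C:4]=[O:5].c1ccc(-c2ccc([C:2]#[N+:8][S-:1])s2)nc1`. The step drawn here, read from left to right, is a loss of carbon dioxide from a 1,3,4-oxathiazol-2-one to a nitrile sulfide.

What do you see on the left? You see a five-membered ring, and going round it you meet S1, C4, O5, C2 and N8, with N8 closing back onto S1. All five ring atoms take part in the change. What sits on them? C4 is a carbonyl carbon: it carries a doubly bonded oxygen outside the ring and has S1 on one side and O5 on the other. S1, O5 and N8 carry no substituent. C2 is drawn with a double bond to N8, a single bond to O5, and the one large substituent of the molecule, a thiophene ring. That thiophene is attached through the carbon next to its sulfur. The other carbon next to that sulfur bears a pyridine ring, joined through the carbon next to the pyridine nitrogen. Neither of these two outer rings has a bond that changes in the reaction as drawn.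

Which bonds break, then? Two do, C2-O5 and S1-C4, and both are ring bonds. They are not neighbours in the ring, so the ring comes apart into two fragments: C4 and O5 with the carbonyl oxygen on one side, and C2, N8 and S1 with the thiophene on the other. Do you need a new bond between atoms that were apart? You do not.

What is new on the right? C4-O5 rises to a double bond, and C4 bears two double bonds to oxygen in carbon dioxide. C2-N8 is drawn as a triple bond, with the thiophene still on C2. N8 carries a formal positive charge, and S1, now a terminal atom bonded to N8 alone, carries a formal negative charge.

B3LYP-D3(BJ)/def2-SVP for energies, geometries and harmonic frequencies alike, an ideal gas at 298.15 K and 1 atm; in this class one molecule passes through the saddle point, and barriers count from the reactant at its lowest located minimum. Added here are the changes in zero-point energy and thermal enthalpy and the entropy term, which is minus the temperature times the change in entropy. A correction of -3.8 kcal/mol leads from 33.9 kcal/mol in electronic energy to 30.1 kcal/mol in free energy. The entropy term alone comes to -2.3 kcal/mol: a single molecule keeps its translation and nearly all its rotation on the way to the saddle point. In the 197 reactions counted for this class the median correction is -3.4 kcal/mol, four in five from -4.0 kcal/mol to -2.9 kcal/mol; here it lies inside that range. Among these reactions a correction of -3.4 kcal/mol brought the electronic barrier to the one in free energy, within a margin of 0.6 kcal/mol, in at least four cases in five. 33.9 kcal/mol less 3.4 kcal/mol leaves 30.5 kcal/mol; computed: 30.1 kcal/mol; the gap, 0.4 kcal/mol, lies inside the margin. This step's electronic barrier is better taken from ωB97M-V/def2-TZVP, which on the same geometries gives 42.3 kcal/mol.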